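At the reactant end of the path, before any bond has started to change, two separate molecules are present, and the whole step is drawn as `[CH2:8]=[S+:6][O-:9].C[C:5](C)=[CH:4]C=O>>C[C:5]1(C)[O:9][S:6][CH2:8][C@H:4]1C=O`. As drawn, from left to right, this step is a 1,3-dipolar cycloaddition of a sulfine (a thiocarbonyl oxide) to an alkene.

The sulfine `[CH2:8]=[S+:6][O-:9]` is a chain of three heavy atoms. Its methylene carbon C8 carries two hydrogens and is double-bonded to the sulfur S6, and S6 is single-bonded to the oxygen O9. S6 bears a formal positive charge and O9 a formal negative charge, so the molecule as a whole is neutral.

The alkene `C[C:5](C)=[CH:4]C=O` has its double bond between C4 and C5. C5 carries two methyl groups and has no hydrogen. C4 carries one hydrogen and a formyl group, so a carbon-oxygen double bond stands one single bond away from the alkene. The two ends of the alkene therefore differ: C5 has two carbon substituents, whereas C4 has one carbon substituent and one hydrogen.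

Two bonds form. C8-C4 forms and joins the methylene carbon of the sulfine to the alkene carbon that carries the formyl group. O9-C5 forms and joins the sulfine oxygen to the alkene carbon that carries the two methyl groups. C8-S6 drops to a single bond, and C4-C5 drops to a single bond. S6-O9 is drawn as a single bond on both sides of the arrow. The two methyl groups and the formyl group keep their drawn connectivity throughout the step.

The product is `C[C:5]1(C)[O:9][S:6][CH2:8][C@H:4]1C=O`, which contains a five-membered ring. Going around that ring, the atoms are C5, O9, S6, C8 and C4, and C4 is bonded to C5. In the drawn product, neither S6 nor O9 carries a formal charge. S6 has O9 and C8 as its neighbours, and C8 is a methylene group between S6 and C4. C5 carries O9, C4 and the two methyl groups. C4 carries a hydrogen, the formyl group, C5 and C8, and it is drawn with a defined configuration.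

At the saddle point, the reacting atoms C8, C4, C5, O9 and S6 form a ring of five atoms, in the endo form, with the carbonyl of the formyl group s-trans to the C4-C5 double bond.

Counted from the complex of the two partners, the energies are electronic, at B3LYP-D3(BJ)/def2-SVP in the gas phase; how far a bond has come is measured by the share made of its change in Wiberg bond order from end to end of the path. 15.4 kcal/mol is the barrier, -32.1 kcal/mol the reaction energy. At the saddle point C8-C4 measures 2.26 Å (bond order 0.35) and O9-C5 measures 2.17 Å (bond order 0.30). At the saddle point the two forming bonds have come 33% of their way on the mean; its class, 299 steps computed alike, has a median of 37%, with eight of ten from 33% to 39%: this step lies at the lower edge of that span, within a point of its end. Of these steps the half with a reaction energy of -30.6 kcal/mol or under has its saddle points at a median of 36%, the other half at 38%: in this class the bonds have come less far at the saddle points of the more downhill steps; this step is of the more downhill half. Its class beside two others computed alike, in the order of their median reaction energies; each gives that median and the median of how far the bonds have come at the saddle points: an addition of a singlet carbene to an alkyne (a cyclopropene forms), 45 steps: -66.8 kcal/mol, 26%; this step's class, 299 steps: -30.6 kcal/mol, 37%; a retro-Diels-Alder loss of an alkyne from a 7-oxanorbornadiene to a furan, 90 steps: +11.2 kcal/mol, 60%. On a next step of this step's class allow for 4 points to either side of the class's median: eight of ten or more of its steps lie within that; less far the more downhill that next step is. A basis as small as def2-SVP describes oxidised sulfur poorly. On the same geometries the more reliable ωB97M-V/def2-TZVP gives this step a barrier of 23.0 kcal/mol and a reaction energy of -27.9 kcal/mol. At ωB97M-V/def2-TZVP the median reaction energy for this step's class would be about -27 kcal/mol in place of -30.6 kcal/mol.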